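The ring of `CC(C)O[C:4]1=[C:3](Cl)[C:8](=[O:2])[C:10](=[O:6])[O:7]1` has five atoms: C4, C3, C8, C10 and O7. C4 carries an isopropoxy group and C3 carries a chlorine, and a double bond joins these two carbons. C8 and C10 stand side by side, and each carries a carbonyl oxygen outside the ring: O2 on C8 and O6 on C10. The ring oxygen O7 links C10 to C4.

As drawn, the reaction is `CC(C)O[C:4]1=[C:3](Cl)[C:8](=[O:2])[C:10](=[O:6])[O:7]1>>CC(C)O[C:4]([C:3](Cl)=[C:8]=[O:2])=[O:7].[C-:10]#[O+:6]`.

As drawn, from left to right, this step is a loss of carbon monoxide from a furan-2,3-dione to an alpha-oxoketene.

Which bonds change? C10 sits between O7 and C8, and its two ring bonds, O7-C10 and C10-C8, break. C10 leaves with O6 as carbon monoxide. In the open chain as drawn, O7-C4 rises to a double bond, C3-C4 drops to a single bond and C8-C3 rises to a double bond; in the carbon monoxide, C10-O6 rises to a triple bond. The isopropoxy group stays on C4 and the chlorine stays on C3.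

Which of the two ring bonds should stretch first? The forecaster reasoned that lone-pair donation from O7 into the C10 carbonyl would give O7-C10 partial double-bond character and leave it stiff. It judged that C10-C8 would be long and weak as a link between two carbonyl carbons. The forecaster argued that cutting C10-C8 would let the pi system slide directly into the ketene. It expected C10-C8 to stretch first and most, and it expected O7-C10 to snap only once the ketene had largely formed.

What shape should the path have? The forecaster pictured a carbon monoxide unit dangling briefly on O7 after the first bond had gone. It concluded that this lag would make the path run in two stages, with the transition state belonging to the carbon-carbon cleavage.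

Where should the transition state sit? The forecaster reasoned that a very stable diatomic and a conjugated ester ketene on the product side would place it about midway, with neither bond gone.

How high should the barrier be? The forecaster reasoned that a carbon-carbon bond would have to break with little assistance. It thought the isopropoxy group and the chlorine would stabilise the developing ester and ketene only modestly.

The path itself comes next, from the ring at the reactant end toward the open chain and carbon monoxide. Barriers are counted from the minimum at the reactant end of the path; unless something else is named they are given in electronic energy, in the gas phase, at B3LYP-D3(BJ)/def2-SVP. Charges are IAO charges and bond orders are Wiberg bond orders in the IAO basis.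

What do the two ring bonds at C10 look like on the way to the top? They are the thing to watch here: 26% into the stretch of the path in which the bonds change, the electronic energy at B3LYP-D3(BJ)/def2-SVP in the gas phase stands at 15.1 kcal/mol above the minimum at the reactant end of the path; O7-C10 is 1.91 Å long (bond order 0.39), C10-C8 is 1.68 Å long (0.75).

Which of the two moves ahead over the stretch as a whole? O7-C10 reaches half of its change at 20% of the stretch of the path in which the bonds change, and C10-C8 reaches half of its change at 47% of that stretch. On the sequence: the blind forecast that C10-C8 would change before O7-C10 along the path does not hold: along the path C10-C8 lags behind O7-C10.

Where does the transition state lie? The transition state comes at 51% of the stretch of the path in which the bonds change. Once more the two ring bonds at C10 are the place to look: 51% into the stretch of the path in which the bonds change, the electronic energy at B3LYP-D3(BJ)/def2-SVP in the gas phase stands at 21.1 kcal/mol above the minimum at the reactant end of the path; O7-C10 is 2.14 Å long (bond order 0.20), C10-C8 is 2.05 Å long (0.37).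

At 51% of that stretch the path is not yet at its end: the energy there lies 9.6 kcal/mol above the minimum at the product end of the path. The calculation gives a reaction energy of 11.5 kcal/mol in electronic energy between the minima at the two ends of the path at B3LYP-D3(BJ)/def2-SVP in the gas phase.

How high is the barrier? The climb comes to a barrier in electronic energy above the minimum at the reactant end of the path at B3LYP-D3(BJ)/def2-SVP in the gas phase that comes to 21.1 kcal/mol. Beside it stands a barrier in electronic energy above the minimum at the reactant end of the path at ωB97M-V/def2-TZVP//B3LYP-D3(BJ)/def2-SVP in the gas phase that comes to 20.5 kcal/mol. For the height, the blind forecast of 33.0 kcal/mol for the barrier in electronic energy above the minimum at the reactant end of the path at B3LYP-D3(BJ)/def2-SVP in the gas phase was 11.9 kcal/mol too high.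

How do the two breaking bonds compare at the top of the barrier? At the transition state, O7-C10 is further along than C10-C8. The blind forecast that the transition state would be central does not hold: judged by how far the bond changes have come, the transition state is late.

How many stages does the path run through? The forecast that the path would run in two stages does not hold: the path has a single stage.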